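Four carbons and one oxygen make up the five-membered ring on the left of `COC[C:6]1=[C:2](Cl)[C:3](=[O:5])[C:4](=[O:9])[O:8]1>>COC[C:6]([C:2](Cl)=[C:3]=[O:5])=[O:8].[C-:4]#[O+:9]`. C6 carries a methoxymethyl group and C2 a chlorine, and these two carbons share the ring's double bond. C3, next to C2, is a ketone carbon with O5 on it. C4, next to C3, bears the carbonyl oxygen O9 and is tied through the ring oxygen O8 back to C6.

Which atoms leave the ring? The small product `[C-:4]#[O+:9]` is carbon monoxide, and its atoms are C4 and O9. C4 starts with three neighbours, C3, O8 and O9, and ends with O9 alone. So O8-C4 and C4-C3 both break in this step, and no new bond forms between atoms that were apart. C4-O9 becomes the triple bond of the small product, drawn with a formal minus charge on C4 and a formal plus charge on O9.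

What becomes of the remaining atoms? The ring is gone, and an open chain remains: `COC[C:6](=[O:8])[C:2](Cl)=[C:3]=[O:5]`. O8 stays on C6. O8-C6 rises to a double bond, so C6 ends as a ketone carbon that still carries the methoxymethyl group. C2-C6 drops to a single bond. C3-C2 rises to a double bond. O5 stays on C3, which now has two neighbours, C2 and O5, and the chlorine stays on C2. This end of the chain is a ketene.

How high does the saddle point between the ring and these two products stand?

No structure was relaxed in a solvent: each number there rests on single points at the gas-phase geometries and is set against the gas phase; energies are electronic, at B3LYP-D3(BJ)/def2-SVP, the barrier counted from the minimum at the reactant end of the path; 0.5 kcal/mol or less counts as about the same. The calculation gives the step a barrier of 28.7 kcal/mol in the gas phase.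

In the conductor-like model acetonitrile raises the barrier by 2.8 kcal/mol and toluene raises it by 1.5 kcal/mol. In SMD acetonitrile raises the barrier by 4.4 kcal/mol and toluene raises it by 2.8 kcal/mol. The two continuum models part most for acetonitrile: SMD gives a barrier 1.6 kcal/mol higher than the conductor-like model.

The charges are IAO charges. The labelled atoms are the ring atoms C2, C3, C4, C6 and O8 and the carbonyl oxygens O5 and O9; at them O8-C4 and C4-C3 break, O8-C6 rises to a double bond, C3-C2 rises to a double bond, C2-C6 drops to a single bond, and C4-O9 becomes a triple bond. The labelled atoms bear about as much charge, whatever its sign, at the transition state as at the reactant end of the path. Of every 100 steps computed alike whose labelled atoms bear about as much charge, signs aside, at the transition state, acetonitrile in the conductor-like model lowers the barrier in 47, leaves it about the same in 35 and raises it in 18: this step is one of the 18 with the higher barrier; in SMD acetonitrile raises this step's barrier.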